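What happens when these two molecules meet, and how high is the barrier?

Look first at the groups on the reacting atoms in `CC(=O)[CH:3]=[N+:5]=[N-:6].c1ccc(CC[C:7]#[CH:4])cc1>>CC(=O)[C@@H:3]1[N:5]=[N:6][CH:4]=[C:7]1CCc1ccccc1`. C3 carries one hydrogen and the acetyl group, and it is joined to N5, which is joined to the terminal N6. N5 is drawn with a positive formal charge and N6 with a negative one. C4 carries one hydrogen. C7 carries a chain of two methylene groups that ends in a phenyl ring.

Partner A is `CC(=O)[CH:3]=[N+:5]=[N-:6]`, which bears C3, N5 and N6, and partner B is `[CH:4]#[C:7]CCc1ccccc1`, which bears C4 and C7.

As drawn, from left to right, this step is a 1,3-dipolar cycloaddition of a diazo compound to an alkyne.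

Two bonds must form, C3-C7 and N6-C4. C3-N5 drops to a single bond. C7-C4 is drawn as a triple bond on the left and as a double bond on the right. The product is drawn with a five-membered ring, in which C3 keeps its hydrogen and its acetyl group.

What can be reasoned from the structures alone? The forecaster reasoned that the acetyl group would lower the empty orbital of partner A. It reasoned that partner B would react sluggishly because its orbitals were compact and it would have to bend considerably. The forecaster concluded that the barrier would not be prohibitive. The forecaster expected the carbon-carbon bond to form earlier because C3 should have the largest orbital coefficient and C7 should be the more polarizable end. The forecaster judged that C3-C7 would be further along than N6-C4 at the transition state.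

Now for the transition state itself. The optimised structure is a saddle point with a single imaginary frequency of 484i cm-1, and it has C3-C7 at 2.28 Å and N6-C4 at 2.18 Å at the transition state. Taking the carbon-carbon contact: the forecast of 2.25 Å for C3-C7 was 0.03 Å too short, which counts as a hit. The forecast of 2.42 Å for N6-C4 was 0.24 Å too long.

How far has each bond come at that point? Here charges are IAO charges and bond orders are Wiberg bond orders in the IAO basis, at B3LYP-D3(BJ)/def2-SVP. The bond order of C3-C7 at the transition state, 0.29, and that of N6-C4, 0.33, are about the same. On the sequence of the two new bonds, the blind forecast that C3-C7 would be further along than N6-C4 at the transition state does not hold: C3-C7 and N6-C4 are about equally far along at the transition state. Among the old bonds, the saddle point has a C3-N5 bond order of 1.26 at the transition state and a C7-C4 bond order of 2.51. The saddle point is early, and the two forming bonds have made 29% of their change in bond order on average at the transition state. Along the path the bonds change in one stage, and along the path C3-C7 and N6-C4 change together.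

Next comes the height of the climb. For the energies, unless the sentence names something else, read every energy as electronic energy at ωB97M-V/def2-TZVP on geometries from B3LYP-D3(BJ)/def2-SVP in the gas phase and every barrier as measured from the complex of the two partners. The calculation gives a 24.3 kcal/mol barrier in electronic energy above the complex of the two partners at ωB97M-V/def2-TZVP//B3LYP-D3(BJ)/def2-SVP in the gas phase. The blind forecast of 18.5 kcal/mol for the barrier in electronic energy above the complex of the two partners at ωB97M-V/def2-TZVP//B3LYP-D3(BJ)/def2-SVP in the gas phase was 5.8 kcal/mol too low.

What does it cost to bend each partner into shape? The electronic distortion energy of partner B at B3LYP-D3(BJ)/def2-SVP in the gas phase, 11.7 kcal/mol, is smaller than that of partner A, 21.9 kcal/mol. Against that cost stands an electronic interaction energy of -22.4 kcal/mol between the two distorted partners at the transition state at B3LYP-D3(BJ)/def2-SVP in the gas phase.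

And where does the step end? The path closes at the ring with a -43.4 kcal/mol reaction energy in electronic energy between the minima at the two ends of the path at ωB97M-V/def2-TZVP//B3LYP-D3(BJ)/def2-SVP in the gas phase.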